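We begin with the groups on the reacting atoms in `CO[C:7](=[CH2:2])/[CH:9]=[CH:5]/COC/[CH:4]=[CH:1]/C>>CO[C:7]1=[CH:9][C@H:5]2COC[C@@H:4]2[C@@H:1](C)[CH2:2]1`. C7 carries the methoxy group and stands between C2, a methylene end, and C9. C1 carries the methyl group. C4 and C5 each carry one end of the tether: a methylene, an ether oxygen and a methylene. Two bonds form, C2-C1 and C5-C4. C7-C9 rises to a double bond, while C2-C7, C9-C5 and C1-C4 each drop to a single bond. The product as drawn is a six-membered carbon ring fused to a five-membered ring that holds the ether oxygen.

The step drawn here, read from left to right, is an intramolecular Diels-Alder reaction.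

How high should the climb be? The forecaster reasoned that the alkene between C1 and C4 lacked electron-withdrawing activation. It expected a barrier above that of a simple activated intermolecular case. It expected the methyl group on C1 to hinder the forming C2-C1 bond. It thought the fused five-membered ring should add to the cost. As for the energy released, the forecaster reasoned that trading two pi bonds for two sigma bonds should release a great deal. It thought the five-membered ether ring and the isolated methoxy alkene would temper that release.

Now we fix our convention: unless something else is named, barriers are counted from the reactant at its lowest located minimum and given in electronic energy, in the gas phase, at ωB97M-V/def2-TZVP//B3LYP-D3(BJ)/def2-SVP. The calculation gives a 31.3 kcal/mol barrier at ωB97M-V/def2-TZVP//B3LYP-D3(BJ)/def2-SVP in the gas phase, in electronic energy, above the reactant at its lowest located minimum. On the height of the climb, the blind forecast of 27.0 kcal/mol for the barrier in electronic energy above the reactant at its lowest located minimum at ωB97M-V/def2-TZVP//B3LYP-D3(BJ)/def2-SVP in the gas phase was 4.3 kcal/mol too low.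

Let us walk through the kinds of energy. With zero-point energy included, we write down a 31.8 kcal/mol barrier at ωB97M-V/def2-TZVP//B3LYP-D3(BJ)/def2-SVP in the gas phase, in electronic energy with zero-point energy, above the reactant at its lowest located minimum. The enthalpy of activation is the enthalpy difference between the saddle point and the reactant, so it carries the zero-point and thermal terms and no entropy term. Here we have a 30.6 kcal/mol barrier at ωB97M-V/def2-TZVP//B3LYP-D3(BJ)/def2-SVP in the gas phase, in enthalpy, above the reactant at its lowest located minimum. Free energy brings us to a 34.5 kcal/mol barrier at ωB97M-V/def2-TZVP//B3LYP-D3(BJ)/def2-SVP in the gas phase, in free energy (harmonic, 1 atm), above the reactant at its lowest located minimum. Treating the low modes after Grimme, we arrive at a 33.5 kcal/mol barrier at ωB97M-V/def2-TZVP//B3LYP-D3(BJ)/def2-SVP in the gas phase, in free energy (low modes after Grimme, 1 atm), above the reactant at its lowest located minimum. For the other standard state, we note a 34.5 kcal/mol barrier at ωB97M-V/def2-TZVP//B3LYP-D3(BJ)/def2-SVP in the gas phase, in free energy (harmonic, 1 M), above the reactant at its lowest located minimum and a 33.5 kcal/mol barrier at ωB97M-V/def2-TZVP//B3LYP-D3(BJ)/def2-SVP in the gas phase, in free energy (low modes after Grimme, 1 M), above the reactant at its lowest located minimum.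

Now we keep the geometries and change the level: on the geometries optimised at B3LYP-D3(BJ)/def2-SVP, the saddle point's and those of the minima on both sides, the barrier in electronic energy above the reactant at its lowest located minimum in the gas phase comes to 27.0 kcal/mol at B3LYP-D3(BJ)/def2-SVP, 33.1 kcal/mol at B3LYP/6-31G(d), 28.6 kcal/mol at B3LYP-D3(BJ)/def2-TZVP, 30.4 kcal/mol at M06-2X/6-311+G(d,p) and 31.3 kcal/mol at ωB97M-V/def2-TZVP. Let us take the gaps one at a time. To begin with, set against B3LYP-D3(BJ)/def2-SVP, B3LYP/6-31G(d)//B3LYP-D3(BJ)/def2-SVP raises the barrier, counted from the reactant at its lowest located minimum, by 6.1 kcal/mol; both barriers are in electronic energy in the gas phase. Next on the board, set against B3LYP-D3(BJ)/def2-SVP, B3LYP-D3(BJ)/def2-TZVP//B3LYP-D3(BJ)/def2-SVP raises the barrier, counted from the reactant at its lowest located minimum, by 1.6 kcal/mol; both barriers are in electronic energy in the gas phase. And for the third, set against B3LYP-D3(BJ)/def2-SVP, M06-2X/6-311+G(d,p)//B3LYP-D3(BJ)/def2-SVP raises the barrier, counted from the reactant at its lowest located minimum, by 3.4 kcal/mol; both barriers are in electronic energy in the gas phase.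

Where does the step lead? We start with a reaction energy of -30.6 kcal/mol at B3LYP-D3(BJ)/def2-SVP in the gas phase, in electronic energy, between the minima at the two ends of the path. Next comes a reaction energy of -33.8 kcal/mol at ωB97M-V/def2-TZVP//B3LYP-D3(BJ)/def2-SVP in the gas phase, in electronic energy, between the minima at the two ends of the path. We also write down a reaction energy of -36.8 kcal/mol at ωB97M-V/def2-TZVP//B3LYP-D3(BJ)/def2-SVP in the gas phase, in electronic energy, between the reactant and the product, each at its lowest located minimum. The blind forecast of -34.0 kcal/mol for the reaction energy in electronic energy between the reactant and the product, each at its lowest located minimum at ωB97M-V/def2-TZVP//B3LYP-D3(BJ)/def2-SVP in the gas phase was 2.8 kcal/mol too high.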